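The question is which bonds have to be made and broken between the labelled atoms of `N[c:3]1[n:1][nH][c:5](N)[c:2]1N>>N[C:3]1=[C:2](N)[C@:5]2(N)N[N:1]12`, and how the barrier of this step stands among the steps of its class.

In this step a carbon-nitrogen bond forms, an aromatic carbon-carbon bond becomes a double bond, an aromatic carbon-carbon bond becomes a single bond, two aromatic carbon-nitrogen bonds become single bonds and an aromatic nitrogen-nitrogen bond becomes a single bond; the steps of its class, steps that start from one molecule, taken from two public data sets and computed anew, all share this pattern of bonds between the same elements. Of a structure only the changing bonds, and which of them have an atom in common, decide on membership; 10 non-hydrogen atoms is the largest member's size.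

C5-N1 forms between two ring atoms that are not neighbours in the reactant: C5 and N1 stand on either side of the ring nitrogen that bears hydrogen. No link between two atoms is lost outright; the other three labelled bonds change order. C5-C2 drops to a single bond, C3-N1 drops to a single bond and C3-C2 rises to a double bond. The reactant is a pyrazole, a five-membered aromatic ring of C3, N1, the nitrogen bearing hydrogen, C5 and C2. C3, C2 and C5 each carry an amino group, and N1 carries no hydrogen. The product has two new rings, which share C5-N1: a four-membered ring of C3, C2, C5 and N1 with its double bond at C3-C2, and a three-membered ring of C5, N1 and the nitrogen bearing hydrogen. C5 now bears four bonds, to C2, N1, that nitrogen and its amino group, and is a stereocentre as drawn; N1 bears three single bonds, to C3, C5 and that nitrogen.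

Barriers from the minimum at the reactant end of the path, in electronic energy, in the gas phase, on geometries optimised at B3LYP-D3(BJ)/def2-SVP. This step's barrier is 83.7 kcal/mol at B3LYP-D3(BJ)/def2-SVP and 79.7 kcal/mol at ωB97M-V/def2-TZVP: it moves by -4.0 kcal/mol. That move has a median of -5.1 kcal/mol in its class (55 steps computed alike) and runs from -5.6 kcal/mol to -4.1 kcal/mol in eight of ten: this step lies over the upper end of that span. What carries over to a next step computed alike is the barrier at B3LYP-D3(BJ)/def2-SVP plus the class's median, with an allowance of 1.0 kcal/mol, as an estimate of the barrier at ωB97M-V/def2-TZVP: in the class itself that held for eight of ten or more of the steps. If nothing is added, this step's barrier at B3LYP-D3(BJ)/def2-SVP is 4.0 kcal/mol off the one at ωB97M-V/def2-TZVP; with the median added the sum reads 78.6 kcal/mol and misses by 1.1 kcal/mol: outside the allowance. This step belongs to the 55 steps counted.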